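`C[S:5]Cc1cccc(Cl)c1.C[CH2:2][Br:7]`

Let us read off what sits on the reacting atoms. S5 carries a methyl group and a benzyl group, and the ring of that benzyl group bears a chlorine meta to the benzylic carbon. C2 carries a methyl group and Br7. We write the step out as drawn: `C[S:5]Cc1cccc(Cl)c1.C[CH2:2][Br:7]>>C[S@@+:5](Cc1cccc(Cl)c1)[CH2:2]C.[Br-:7]`. As drawn, from left to right, this step is a bimolecular alkylation of a sulfide by an alkyl halide to a sulfonium salt. S5-C2 forms and C2-Br7 breaks, and these are the two bonds we follow. S5 is neutral on the left and bears a formal positive charge on the right, and Br7 ends as the bromide anion.

From the structures alone one would expect the lone pair on S5 to attack C2 from the back side as Br7 leaves. The forecaster reasoned that the chlorine should have only a mild effect on S5 across the benzylic methylene. The forecaster judged that the methyl group next to C2 should add only a small cost. It reasoned that bromide should be a good leaving group. The forecaster concluded that the barrier should be that of a typical substitution at a primary carbon by a neutral sulfur. The two bond changes were expected to run in a single concerted event with no intermediate. The forecaster reasoned that the transition state should be late because the charged product should lie above the neutral complex. It expected C2-Br7 to stretch before S5-C2 reaches bonding range, so that the breaking bond should lead.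

Let us now follow the path from the reactant end toward the product end. Two conventions go on the board. Barriers are counted from the complex of the two partners; unless something else is named they are given in electronic energy, in a conductor-like polarizable continuum model of acetonitrile, at B3LYP-D3(BJ)/ma-def2-SVP (with p functions on hydrogen); the geometries were optimised in that medium too. By bond order is meant the Wiberg bond order in the IAO basis. We keep our eyes on S5, C2 and Br7, and at 2% of the stretch of the path in which the bonds change the electronic energy at B3LYP-D3(BJ)/ma-def2-SVP (with p functions on hydrogen) in a conductor-like polarizable continuum model of acetonitrile is 6.3 kcal/mol above the complex of the two partners, with S5-C2 at 2.99 Å (bond order 0.04), C2-Br7 at 2.12 Å (0.88).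

Where does the transition state lie? The transition state comes at 49% of the stretch of the path in which the bonds change. The blind forecast that the transition state would be late does not hold: judged by how far the bond changes have come at the transition state, 49% on average (under 40% early, over 60% late), the transition state is central; the per cent of the stretch says where it lies on the way, which is another measure.

How high is the climb to it? The calculation puts it at a barrier in electronic energy above the complex of the two partners at ωB97M-V/def2-TZVP//B3LYP-D3(BJ)/ma-def2-SVP (with p functions on hydrogen) in a conductor-like polarizable continuum model of acetonitrile that comes to 23.3 kcal/mol. Beside that we write a barrier in electronic energy above the complex of the two partners at B3LYP-D3(BJ)/ma-def2-SVP (with p functions on hydrogen) in a conductor-like polarizable continuum model of acetonitrile that comes to 17.2 kcal/mol. The blind forecast of 23.0 kcal/mol for the barrier in electronic energy above the complex of the two partners at B3LYP-D3(BJ)/ma-def2-SVP (with p functions on hydrogen) in a conductor-like polarizable continuum model of acetonitrile lies 5.8 kcal/mol over the calculated value.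

On the sequence of the two bonds: the blind forecast that C2-Br7 would change before S5-C2 along the path stays open: the calculation does not settle it. The forecast that the path would run in one stage holds: along the path the bonds change in one stage.

Past the transition state we look once more at S5, C2 and Br7, and at 98% of the stretch of the path in which the bonds change the electronic energy at B3LYP-D3(BJ)/ma-def2-SVP (with p functions on hydrogen) in a conductor-like polarizable continuum model of acetonitrile is 3.5 kcal/mol above the complex of the two partners, with S5-C2 at 1.97 Å (bond order 0.89), C2-Br7 at 3.03 Å (0.05). At 98% of that stretch the path is not yet at its end: the energy there lies 11.0 kcal/mol above the minimum at the product end of the path. The calculation gives a reaction energy of -7.5 kcal/mol in electronic energy between the minima at the two ends of the path at B3LYP-D3(BJ)/ma-def2-SVP (with p functions on hydrogen) in a conductor-like polarizable continuum model of acetonitrile. The blind forecast that the charged product would lie above the neutral complex does not hold at this level.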